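`Clc1ccc([C:5](=[O:4])[SiH3:8])cc1`

Take the bonds that have to be made and broken, Si8-O4 and Si8-C5, and read them off the reaction: `Clc1ccc([C:5](=[O:4])[SiH3:8])cc1>>Clc1ccc([C:5][O:4][SiH3:8])cc1`. The step drawn here, read from left to right, is a 1,2-shift of silicon from carbon to oxygen in an acylsilane. What are you looking at on the left? C5 is a carbonyl carbon, double-bonded to O4, and its other two partners are Si8 and a benzene ring. Si8 bears three hydrogens, and the ring bears a chlorine para to C5. What happens at silicon? Si8-C5 breaks and Si8-O4 forms: Si8 passes from C5 to O4. And the link between the carbon and the oxygen? C5-O4 drops to a single bond. Now look at the right side. O4 stands between C5 and Si8, bonded to each by a single bond. C5 has two partners, O4 and the ring, and the drawing gives it neither a hydrogen nor a formal charge: you are looking at a carbene carbon. Count the valences at C5 and you get four on the left and two on the right. Barriers are told in electronic energy, at B3LYP-D3(BJ)/def2-SVP; every barrier is taken from the reactant at its lowest located minimum; no structure was relaxed in a solvent model: each such model acts on the gas-phase geometries as they are. For this step a barrier of 34.9 kcal/mol in the gas phase stands beside one of 35.4 kcal/mol in a conductor-like polarizable continuum model of toluene; that makes a shift of +0.5 kcal/mol. Taking the 105 counted steps of the class together, a median shift of +0.5 kcal/mol is found, and a span of +0.1 kcal/mol to +0.9 kcal/mol for eight of ten; this step, itself counted, lies within that span. For a further step that belongs to this class, the class's rule gives that step's barrier in the conductor-like model of toluene as the one in the gas phase plus 0.5 kcal/mol; the margin that goes with the estimate is 0.4 kcal/mol (so far does the span reach from its median); such a margin leaves the continuum model's own error aside; at 0.4 kcal/mol the margin is over half of the median's 0.5 kcal/mol: the rule says which way the barrier shifts rather than how far. Put to this step, the rule gives 34.9 kcal/mol plus 0.5 kcal/mol, or 35.4 kcal/mol: to the tenth the barrier computed in the conductor-like model of toluene; without the 0.5 kcal/mol of the rule the gap is 0.5 kcal/mol.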